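We put the first reaction on the board: `Fc1ccccc1C[C:9]#[CH:7].C[S:6][OH:4]>>C[S@:6](/[CH:7]=[CH:9]/Cc1ccccc1F)=[O:4]`. Reading the drawing, C7-S6 forms, C9-H4 forms and O4-H4 breaks, with the hydrogen H4 passing from O4 to C9. C7 is the terminal carbon of the alkyne and C9 the inner one. C9 carries a methylene, and that methylene carries the 2-fluorophenyl ring. For the second reaction we swap only that ring for a trifluoromethoxy group, which gives the alkyne `[CH:7]#[C:9]COC(F)(F)F` with the same second reactant, `CSO`. The varied group sits on the methylene next to C9, and that methylene gains or loses no bond.

What does this swap do to the barrier? What happens at C9, the reacting atom beside the methylene? And how do O4-H4 and C7-S6 respond, further along the reacting chain?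

For the energies, here the level is ωB97M-V/def2-TZVP//B3LYP-D3(BJ)/def2-SVP in the gas phase, energies are told in electronic energy and a barrier is measured from the complex of the two partners, save where something else is named. In the calculation, going from the 2-fluorophenyl member to the trifluoromethoxy member lowers the barrier in electronic energy above the complex of the two partners at ωB97M-V/def2-TZVP//B3LYP-D3(BJ)/def2-SVP in the gas phase by 6.7 kcal/mol, from 23.1 kcal/mol to 16.4 kcal/mol.

Now we look at each saddle point, bond by bond. For what comes next, bond orders are Wiberg bond orders in the IAO basis, at B3LYP-D3(BJ)/def2-SVP. We start at C9. How long is the new bond C9-H4 in each structure? In the optimised geometries, C9-H4 at the transition state of the trifluoromethoxy member, 1.58 Å, is longer than that bond at the transition state of the 2-fluorophenyl member, 1.47 Å. The hydrogen comes from O4, and we turn to the bond that breaks: O4-H4 at the transition state of the 2-fluorophenyl member, 1.15 Å, is longer than that bond at the transition state of the trifluoromethoxy member, 1.09 Å. Where does the sulfur stand at C7? The computed structures have C7-S6 measuring 2.35 Å at the transition state of the 2-fluorophenyl member and C7-S6 measuring 2.32 Å at the transition state of the trifluoromethoxy member.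

How do the bonds stand against each other within each reaction? For the ring-bearing alkyne, O4-H4 and C9-H4 are about equally far along at the transition state of the 2-fluorophenyl member. Turning to the trifluoromethoxy group, at the transition state of the trifluoromethoxy member, C7-S6 is further along than O4-H4, and at the transition state of the trifluoromethoxy member, O4-H4 and C9-H4 are about equally far along.

How much of the whole change is done at each saddle point? We find that the mean share of their change in bond order that the three forming and breaking bonds have made at the transition state of the 2-fluorophenyl member, 39%, and that at the transition state of the trifluoromethoxy member, 35%, are about the same. How evenly do the bonds move? Here the synchronicity at the transition state of the trifluoromethoxy member, 0.80, is smaller than that at the transition state of the 2-fluorophenyl member, 0.92, and the transition state is early in both members.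

Where does each path end? At the far side, the reaction energy in electronic energy between the minima at the two ends of the path at ωB97M-V/def2-TZVP//B3LYP-D3(BJ)/def2-SVP in the gas phase for the trifluoromethoxy member, -28.8 kcal/mol, is lower than that for the 2-fluorophenyl member, -24.0 kcal/mol.

Does the O4-H4 distance at the transition state go along with the barrier here?

In this pair the lower barrier in electronic energy above the complex of the two partners at ωB97M-V/def2-TZVP//B3LYP-D3(BJ)/def2-SVP in the gas phase goes with the shorter O4-H4 distance at the transition state.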